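Which bonds change in the step `C[B:9](C)[CH2:5][C:3](c1ccccc1F)=[O:8]>>C[B:9](C)[O:8][C:3](c1ccccc1F)=[CH2:5]`, and what barrier does the calculation give for it?

In the reactant `C[B:9](C)[CH2:5][C:3](=[O:8])c1ccccc1F`, boron B9 carries two methyl groups and a bond to the methylene carbon C5. C5 bears two hydrogens and is joined on its other side to the carbonyl carbon C3. C3 holds a double bond to the oxygen O8 and a single bond to a fluorophenyl group. The step drawn here, read from left to right, is a 1,3-shift of boron from carbon to oxygen in an alpha-boryl ketone.

The aryl group is a six-membered carbon ring with a single fluorine on the ring carbon adjacent to the point of attachment. O8 is terminal in the reactant, and its one partner is C3. The reacting atoms form a chain that runs B9, C5, C3, O8, with boron and oxygen at its two ends and two carbons between them. All three bonds of boron go to carbon, and no atom carries a formal charge. One molecule stands on each side of the arrow, and the two are isomers.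

Four bonds change. B9-O8 forms. B9-C5 breaks. C5-C3 rises to a double bond. C3-O8 drops to a single bond. The two hydrogens stay on C5, and no bond to the methyl groups, the ring or the fluorine changes. The product `[CH2:5]=[C:3]([O:8][B:9](C)C)c1ccccc1F` has a new boron-oxygen bond: B9 now bears O8 and its two methyl groups, O8 bridges B9 and C3, and C3, which keeps the ring, is doubly bonded to C5, now a terminal methylene.

Gas phase, electronic energies, barriers from the reactant at its lowest located minimum; the geometries come from B3LYP-D3(BJ)/def2-SVP. Between B3LYP-D3(BJ)/def2-SVP and ωB97M-V/def2-TZVP this step's barrier moves by -1.2 kcal/mol: from 11.4 kcal/mol to 10.2 kcal/mol. The 50 steps of its class computed alike show -1.9 kcal/mol in the median for that change, eight of ten between -2.9 kcal/mol and -0.8 kcal/mol: this step lies inside that span. A next step of this class computed alike: its barrier at B3LYP-D3(BJ)/def2-SVP plus the class's median, give or take 1.1 kcal/mol, is what to expect at ωB97M-V/def2-TZVP: it held in eight of ten or more of these steps. On this step itself 11.4 kcal/mol with the median added gives 9.5 kcal/mol, 0.7 kcal/mol from the 10.2 kcal/mol at ωB97M-V/def2-TZVP: within that allowance; without the median added the miss is 1.2 kcal/mol; this step is one of the 50 steps counted.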